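`COC[C@@H:6]1[CH:7]=[CH:8][C:4]1=O`

The reactant holds a four-membered ring with a ketone in it. The carbonyl carbon C4 is bonded to C6 and to C8. C6 carries one hydrogen and a methoxymethyl group, the only substituent on the ring. C7 and C8 each carry one hydrogen and are joined by the ring's double bond. The step as drawn is `COC[C@@H:6]1[CH:7]=[CH:8][C:4]1=O>>COC/[CH:6]=[CH:7]\[CH:8]=[C:4]=O`. C4-C6 breaks, and the ring opens. C4-C8 rises to a double bond, C7-C6 rises to a double bond, and C8-C7 drops to a single bond. The methoxymethyl group stays on C6, and the oxygen stays on C4. As drawn, from left to right, this step is an electrocyclic ring opening of a cyclobutenone to a vinylketene.

How high is the barrier of this step? One saddle point can be quoted as several numbers, all of them correct. Which kind of energy stands behind each number, and from which starting point is it counted?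

Energies are given in electronic energy at ωB97M-V/def2-TZVP//B3LYP-D3(BJ)/def2-SVP in the gas phase and a barrier is counted from the reactant at its lowest located minimum, unless something else is named. On this footing the step faces a barrier that comes to 29.1 kcal/mol in electronic energy above the reactant at its lowest located minimum at ωB97M-V/def2-TZVP//B3LYP-D3(BJ)/def2-SVP in the gas phase. Zero-point energy is the first correction to the bare electronic energy. With it the step faces a barrier that comes to 27.6 kcal/mol in electronic energy with zero-point energy above the reactant at its lowest located minimum at ωB97M-V/def2-TZVP//B3LYP-D3(BJ)/def2-SVP in the gas phase. The enthalpy of activation is the difference in enthalpy between the transition state and the reactant from which the count starts. For this quantity the calculation arrives at a barrier that comes to 27.6 kcal/mol in enthalpy above the reactant at its lowest located minimum at ωB97M-V/def2-TZVP//B3LYP-D3(BJ)/def2-SVP in the gas phase. At B3LYP-D3(BJ)/def2-SVP in the gas phase, enthalpy in place of electronic energy lowers the barrier, counted from the reactant at its lowest located minimum, by 1.5 kcal/mol.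

Free energy is next, and its first variant treats every mode as harmonic. This variant yields a barrier that comes to 27.7 kcal/mol in free energy (harmonic, 1 atm) above the reactant at its lowest located minimum at ωB97M-V/def2-TZVP//B3LYP-D3(BJ)/def2-SVP in the gas phase. At B3LYP-D3(BJ)/def2-SVP in the gas phase, free energy (harmonic, 1 atm) in place of electronic energy lowers the barrier, counted from the reactant at its lowest located minimum, by 1.4 kcal/mol. The treatment of the low modes is the next thing to vary, and the calculation then has a barrier that comes to 27.7 kcal/mol in free energy (low modes after Grimme, 1 atm) above the reactant at its lowest located minimum at ωB97M-V/def2-TZVP//B3LYP-D3(BJ)/def2-SVP in the gas phase. The standard state remains as the last variation. The harmonic treatment with the other standard state gives a barrier that comes to 27.7 kcal/mol in free energy (harmonic, 1 M) above the reactant at its lowest located minimum at ωB97M-V/def2-TZVP//B3LYP-D3(BJ)/def2-SVP in the gas phase. The low-mode treatment with that same standard state gives a barrier that comes to 27.7 kcal/mol in free energy (low modes after Grimme, 1 M) above the reactant at its lowest located minimum at ωB97M-V/def2-TZVP//B3LYP-D3(BJ)/def2-SVP in the gas phase.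

From where is the barrier counted? Up to this point the zero has been the reactant at its lowest located minimum. The path itself begins at a minimum of its own, and from that starting point the calculation counts a barrier that comes to 27.1 kcal/mol in electronic energy above the minimum at the reactant end of the path at ωB97M-V/def2-TZVP//B3LYP-D3(BJ)/def2-SVP in the gas phase.

Where does the step lead? The step has a -2.8 kcal/mol reaction energy in electronic energy between the minima at the two ends of the path at ωB97M-V/def2-TZVP//B3LYP-D3(BJ)/def2-SVP in the gas phase. The calculation also finds a -5.7 kcal/mol reaction energy in electronic energy between the minima at the two ends of the path at B3LYP-D3(BJ)/def2-SVP in the gas phase.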